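`N#Cc1cccc([C:8](c2cccc(C#N)c2)=[O+:1][O-:6])c1.[OH2:5]`

The bonds to account for are C8-O5, O6-H5 and O5-H5, and C8-O1 joins them in the drawing of this reaction: `N#Cc1cccc([C:8](c2cccc(C#N)c2)=[O+:1][O-:6])c1.[OH2:5]>>N#Cc1cccc([C:8](c2cccc(C#N)c2)([O:1][OH:6])[OH:5])c1`.

The step drawn here, read from left to right, is an addition of the O-H bond of a single water or alcohol molecule across a carbonyl oxide, computed in the gas phase.

What is the molecule on the left that holds C8? It is `N#Cc1cccc([C:8](=[O+:1][O-:6])c2cccc(C#N)c2)c1`, a carbonyl oxide. C8 is double-bonded to O1, and O1 is singly bonded to the terminal oxygen O6. The drawing gives O1 a formal positive charge and O6 a formal negative charge, and the molecule is neutral overall.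

What else sits at C8? Two aromatic rings of six carbons, and no hydrogen. The two rings are alike: each carries one cyano group, meta to C8.

What is the partner? It is water, `[OH2:5]`. Its oxygen is O5, and H5 is the one of its two hydrogens that takes part in the change.

What stands on the right? A single neutral molecule, `N#Cc1cccc([C:8]([OH:5])([O:1][OH:6])c2cccc(C#N)c2)c1`, with no formal charges. C8 now has four single bonds: to the two rings, to O1 and to O5. O5 is a hydroxy group, and O1 leads on to O6, which ends a hydroperoxy group, so one carbon bears both groups.

Which bonds differ between the two sides? C8-O5 is a new bond, and O6-H5 is a new bond. O5-H5 is lost, as H5 passes from O5 to O6. C8-O1 drops to a single bond.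

The comparison is of electronic energies in the gas phase; reaction energies are differences between the separate, relaxed molecules of the two sides; both levels are run on one set of geometries, from B3LYP-D3(BJ)/def2-SVP.

The reaction energy of this step is -43.2 kcal/mol at B3LYP-D3(BJ)/def2-SVP, -34.2 kcal/mol at B3LYP-D3(BJ)/def2-TZVP; that is a shift of +9.0 kcal/mol.

Among the 95 steps counted for this class, shifts run from +6.6 kcal/mol to +10.3 kcal/mol in eight cases of ten, with a median of +8.8 kcal/mol; among those counted, this step lies inside that span.

For a further step of this class, the estimate of the reaction energy at B3LYP-D3(BJ)/def2-TZVP is the value at B3LYP-D3(BJ)/def2-SVP plus 8.8 kcal/mol, allowing 2.2 kcal/mol, that span's farthest reach from its median; the margin tells how well the one level can stand in for the other in this class, not how accurate either is.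

Worked on this step, -43.2 kcal/mol plus 8.8 kcal/mol makes -34.4 kcal/mol; at B3LYP-D3(BJ)/def2-TZVP the calculation gives -34.2 kcal/mol; 0.2 kcal/mol apart, inside the margin. B3LYP-D3(BJ)/def2-TZVP puts this step's reaction energy too high: on the same geometries ωB97M-V/def2-TZVP gives -45.5 kcal/mol.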